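`Cc1[n:9][cH:8][nH:6][cH:2]1`

Question: what does replacing the hydrogen on N6 by a methyl group do to the barrier for moving H2 from C2 onto N6 in this imidazole ring?

Read the structures as drawn. The hydrogen member is `Cc1[n:9][cH:8][nH:6][cH:2]1` and the methyl member is `Cc1[n:9][cH:8][n:6](C)[cH:2]1`. In each, C2 carries H2 and is bonded directly to N6. N6 is bonded on its other side to C8, and C8 is bonded to N9. A methyl group sits on the ring carbon between C2 and N9 in each reactant. The one group that varies stands on N6 itself, an atom that takes up a new bond. The step is `Cc1[n:9][cH:8][nH:6][cH:2]1>>CC1=[C-:2][NH2+:6][CH:8]=[N:9]1` for the hydrogen member. C2-H2 breaks and N6-H2 forms, and the three reacting atoms make a ring of three at the transition state. The product as drawn has a negative formal charge on C2 and a positive formal charge on N6.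

The forecaster reasoned that the varied group would act through the positive charge building on the receiving nitrogen. It reasoned that a methyl group should support such a charge better than a hydrogen would. The forecaster expected this to bring the product down relative to the reactant, and it expected the transition state to carry enough of the charge separation for the barrier to come down as well. The forecaster judged that the cost of disturbing the ring would be common to the pair, so the gap should stay small.

Now the energies: energies are given in electronic energy at ωB97M-V/def2-TZVP//B3LYP-D3(BJ)/def2-SVP in the gas phase, unless something else is named, and a barrier is counted from the minimum at the reactant end of the path. On the two barriers, the blind forecast that the methyl member would have the lower barrier holds: the barrier in electronic energy above the minimum at the reactant end of the path at ωB97M-V/def2-TZVP//B3LYP-D3(BJ)/def2-SVP in the gas phase for the hydrogen member, 92.5 kcal/mol, is higher than that for the methyl member, 90.9 kcal/mol. From one member to the other, the barrier in electronic energy above the minimum at the reactant end of the path at ωB97M-V/def2-TZVP//B3LYP-D3(BJ)/def2-SVP in the gas phase of the methyl member lies 1.6 kcal/mol below that of the hydrogen member. On the size of that gap, the blind forecast of 1.5 kcal/mol for the gap by which the methyl member would lie below the other, both barriers taken in electronic energy above the minimum at the reactant end of the path at ωB97M-V/def2-TZVP//B3LYP-D3(BJ)/def2-SVP in the gas phase, came out 0.1 kcal/mol too small, which counts as a hit.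

Next the two transition states. For how far a bond has changed, by bond order is meant the Wiberg bond order in the IAO basis, at B3LYP-D3(BJ)/def2-SVP. The varied group stands on N6. N6-H2 and its counterpart C2-H2 are the bonds to ask about. The calculation finds that C2-H2 and N6-H2 are about equally far along at the transition state of the hydrogen member. Likewise, at the transition state of the methyl member, C2-H2 and N6-H2 are about equally far along. As for the place of the saddle point on the path, the transition state is late in both members. Set side by side, the two members are about the same in the N6-H2 distance, the C2-H2 distance, the mean share of their change in bond order that the two forming and breaking bonds have made and the synchronicity, all at the transition state.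

What remains is where the step ends. The calculation finds that the reaction energy in electronic energy between the minima at the two ends of the path at ωB97M-V/def2-TZVP//B3LYP-D3(BJ)/def2-SVP in the gas phase for the methyl member, 79.9 kcal/mol, is lower than that for the hydrogen member, 81.3 kcal/mol.

The barriers can also be taken at the level of the geometries. There the calculation gives a 95.9 kcal/mol barrier in electronic energy above the minimum at the reactant end of the path at B3LYP-D3(BJ)/def2-SVP in the gas phase for the hydrogen member. Beside it stands a 94.6 kcal/mol barrier in electronic energy above the minimum at the reactant end of the path at B3LYP-D3(BJ)/def2-SVP in the gas phase for the methyl member.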